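`[CH:6]#[N+:2][CH2-:8].CO[C:3](C)=[CH2:1]>>CO[C@@:3]1(C)[CH2:8][N:2]=[CH:6][CH2:1]1`

`[CH:6]#[N+:2][CH2-:8].C[C:3](C=O)=[CH2:1]>>C[C@:3]1(C=O)[CH2:8][N:2]=[CH:6][CH2:1]1`

The two reactions shown share their class: either one, taken from left to right as drawn, is a 1,3-dipolar cycloaddition of a nitrile ylide to an alkene.

The single change between the two structures stands on C3: a methoxy group in the methoxy member, a formyl group in the formyl member. On the left-hand side of each reaction stand two molecules: the nitrile ylide, with its chain of C6, N2 and C8, and the alkene, with its double bond C1-C3. On the right-hand side stands one molecule, a five-membered ring of C1, C3, C8, N2 and C6, in which the formal charges of the ylide are gone. In both members two bonds form, C6-C1 and C8-C3. C1-C3 drops to a single bond, the carbon-nitrogen triple bond of the ylide appears as a double bond in the ring, and no bond is lost outright. The changed group sits directly on C3 on each side: on the left on a carbon of the double bond, on the right on the ring carbon joined to C1 and C8.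

The reaction energies compared are electronic ones, from the single level B3LYP-D3(BJ)/def2-SVP; the four numbers rest on the structures optimised in the gas phase; lower means further towards the negative; at 1.0 kcal/mol or less apart, two reaction energies are too close to call; both reaction energies are defined alike: the difference between the separate, relaxed molecules of the two sides, with the left-hand side subtracted.

Taken in the gas phase, the reaction energy is -63.6 kcal/mol in the methoxy member's case and -65.7 kcal/mol in the formyl member's, so that the formyl member lies 2.1 kcal/mol lower.

The methoxy member's reaction energy in a conductor-like polarizable continuum model of acetonitrile amounts to -63.4 kcal/mol, the formyl member's to -65.5 kcal/mol; the two differ by 2.1 kcal/mol, with the formyl member the lower.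

The difference, the formyl member's reaction energy less the methoxy member's, is itself a reaction energy: that of a formal exchange, the formyl member's reaction run forwards and the methoxy member's run backwards.

From the gas phase to the conductor-like model of acetonitrile, +0.2 kcal/mol is the shift of the methoxy member's reaction energy and +0.2 kcal/mol that of the formyl member's; the difference is -2.1 kcal/mol both times: unchanged to the tenth.

The count for this class covers 149 pairs built from 176 reactions: a reaction energy shifts by 0.5 kcal/mol in the median, a difference by 0.4 kcal/mol (sizes only); eight in ten differences change by 0.6 kcal/mol at most; of 115 pairs with a lower member in the gas phase, that member is still the lower in the conductor-like model of acetonitrile in 111, the other one in none, and the call is too close in 4; that count includes this pair.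

For a pair of the class that was not counted, the difference in the gas phase is kept as the estimate in the conductor-like model of acetonitrile, with 0.6 kcal/mol either way covering eight cases out of ten; the lower member stays the lower in 111 of 115 pairs that can be ranked; single reaction energies are shifted more, but less than twice as much: 0.5 kcal/mol against 0.4 kcal/mol in the median; what is measured is the change of medium, not the error of the continuum model.

In this pair the difference is the same to the tenth at both settings, within the rule's 0.6 kcal/mol; the ranking is the same both times: the formyl member lies lower in the gas phase and in the conductor-like model of acetonitrile.

How often such an estimate holds was counted on some computed cases of the class; for further cases it may hold less often.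

With the geometries unchanged, a better level, ωB97M-V/def2-TZVP, gives gas-phase reaction energies of -70.4 kcal/mol for the methoxy member and -72.7 kcal/mol for the formyl member.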